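In `C[C:10]1=[C:5](c2cccnc2)[CH2:4][CH:2]=[CH:9][CH2:3]1>>C[c:10]1[c:5](-c2cccnc2)[cH:4][cH:2][cH:9][cH:3]1.[H][H]`, the bond H4-H3 has to be made, and the bonds H4-C4 and C3-H3 have to be broken. As drawn, from left to right, this step is a loss of dihydrogen from a cyclohexa-1,4-diene to an arene. The reactant, `C[C:10]1=[C:5](c2cccnc2)[CH2:4][CH:2]=[CH:9][CH2:3]1`, has a six-membered carbon ring with two ring double bonds, C5-C10 and C2-C9, separated by two methylene carbons: C3 lies between C10 and C9, and C4 lies between C5 and C2. Two ring atoms stand between C3 and C4 on either path round the ring. H3 is one of the two hydrogens on C3, and H4 is one of the two hydrogens on C4. The neighbour C10 of C3 carries a methyl group. The neighbour C5 of C4 carries a pyridine ring, attached through the carbon next but one to the ring nitrogen. The product side holds two molecules: dihydrogen, `[H][H]`, and `C[c:10]1[cH:3][cH:9][cH:2][cH:4][c:5]1-c1cccnc1`, a benzene ring with the methyl group and the pyridine ring on the adjacent atoms C10 and C5. In that benzene ring, C3 and C4 each bear one hydrogen. The ring bonds C4-C5, C4-C2, C10-C3 and C3-C9, single in the reactant, gain double-bond character in the arene.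

Both levels are run on one set of geometries, from B3LYP-D3(BJ)/def2-SVP; all energies are electronic energies in the gas phase; a reaction energy is the difference between the separate, relaxed molecules of the two sides. The reaction energy of this step is -1.2 kcal/mol at B3LYP-D3(BJ)/def2-SVP, -3.0 kcal/mol at B3LYP-D3(BJ)/def2-TZVP; that is a shift of -1.8 kcal/mol. Over 117 counted steps of this class, the same change of level shifts the reaction energy by -1.9 kcal/mol in the median, by -2.1 kcal/mol to -1.6 kcal/mol in eight of ten; this step, one of those counted, lies inside that span. For a further step of this class, the class's rule gives that step's reaction energy at B3LYP-D3(BJ)/def2-TZVP as the one at B3LYP-D3(BJ)/def2-SVP less 1.9 kcal/mol; 0.3 kcal/mol is the margin (how far that span reaches from its median); it is the shift's spread that the margin measures: how near either level comes to the true value is another matter. Worked on this step, -1.2 kcal/mol less 1.9 kcal/mol makes -3.1 kcal/mol, against -3.0 kcal/mol at B3LYP-D3(BJ)/def2-TZVP, 0.1 kcal/mol away, inside the margin.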